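Which groups sit on the reacting atoms of `[BH3-:1][NH3+:9].C/[N:6]=[CH:7]/CC1OCCO1>>[BH2:1][NH2:9].C[NH:6][CH2:7]CC1OCCO1`? In the imine `C/[N:6]=[CH:7]/CC1OCCO1`, N6 carries a methyl group and is drawn with a double bond to C7. C7 carries one hydrogen of its own and a methylene group, and that methylene group links it to a ring.

What kind of ring is this? It has five members: two oxygens, two methylene carbons joined to each other, and one carbon bonded to both oxygens. That carbon bears the chain, and it stands two bonds from C7. Each oxygen is bonded only to ring carbons.

What sits on the atoms of the other partner? The amine borane `[BH3-:1][NH3+:9]` consists of B1 and N9, bonded to each other, each with three hydrogens. H1 is one of those on B1 and H9 is one of those on N9. The drawing gives B1 a formal negative charge and N9 a formal positive charge. Hydrogens are the only groups on either atom besides the partner atom itself.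

As drawn, from left to right, this step is a transfer of two hydrogens from an amine borane to an imine.

Which bonds change as drawn? Two bonds form: H9-N6 and H1-C7. Two bonds break: H9-N9 and B1-H1. H9 therefore passes from nitrogen to nitrogen, and H1 passes from boron to carbon. The two hydrogens start on the neighbouring atoms B1 and N9 and end on the neighbouring atoms C7 and N6. C7-N6 drops to a single bond. B1-N9 is drawn single on both sides.

What is left of each partner? The aminoborane `[BH2:1][NH2:9]` has two hydrogens on B1 and two on N9, and the drawing gives it no formal charges. The amine `C[NH:6][CH2:7]CC1OCCO1` has N6 bonded to the methyl group, to the former H9 and to C7. C7 now carries the former H1, its own hydrogen and the methylene group. The methyl group on N6 and the ring with its two oxygens are drawn alike on both sides of the arrow.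

Energies are electronic, at B3LYP-D3(BJ)/def2-SVP in the gas phase, counted from the complex of the two partners; how far a bond has come means the share made of its change in Wiberg bond order between the path's two ends. The step has a barrier of 18.4 kcal/mol and a reaction energy of -20.5 kcal/mol. The saddle point in numbers: H9-N6 1.35 Å (bond order 0.40), H1-C7 1.49 Å (bond order 0.36), H9-N9 1.24 Å (bond order 0.51) and B1-H1 1.36 Å (bond order 0.57).

The 82 steps of its class, computed alike, have a median of 38% for how far the four forming and breaking bonds have come at the saddle point, and eight of ten lie between 35% and 40%; here it is 39% on the mean: this step lies at the upper edge of that span, within a point of its end. Cut in two at their median reaction energy, -20.6 kcal/mol, these steps stand so: the more downhill half has its saddle points at a median of 38%, the other half at 38%: within a point of each other: in this class the two halves do not part; this step is of the less downhill half. From class to class: of the 167 classes computed alike, the third whose median reaction energies are the most downhill (-107.9 kcal/mol to -35.0 kcal/mol) has its classes' saddle points at a median of 26%, the middle third 39%, the third at the uphill end (-7.8 kcal/mol to +38.4 kcal/mol) 51%; this step's class, at -20.6 kcal/mol, is of the middle third; for related steps textbooks know this direction, the more downhill the earlier the saddle point, as the Hammond postulate. Eight of ten or more of the steps of this step's class keep within 3 points of its median; allow for as much on a next step of the class.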